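`C/[N:3]=[N+:2](\C)[N-:1]c1ccccc1.FC(F)(F)[C:6]#[CH:9]`

Which bonds have to be made and broken between N3, N1, C6 and C9 in `C/[N:3]=[N+:2](\C)[N-:1]c1ccccc1.FC(F)(F)[C:6]#[CH:9]>>C[N:3]1[N:2](C)[N:1](c2ccccc2)[CH:9]=[C:6]1C(F)(F)F`, and what barrier does the calculation give for this step?

As drawn, from left to right, this step is a 1,3-dipolar cycloaddition of an azimine to an alkyne.

N3-C6 and N1-C9 are the two bonds to be made, and none breaks. Each new bond joins one end of the nitrogen chain N3, N2, N1 of `C/[N:3]=[N+:2](\C)[N-:1]c1ccccc1` to one carbon of the alkyne `FC(F)(F)[C:6]#[CH:9]`. In the azimine, N3 carries a methyl group and is joined to N2 by a double bond. N2, the middle atom of the chain, carries the second methyl group and a formal positive charge. N1, the other end, carries a phenyl ring and a formal negative charge. N2-N1 is drawn as a single bond in the azimine and in the product. In the alkyne, C6 and C9 are the two carbons of the triple bond; C6 carries the trifluoromethyl group and C9 carries a hydrogen atom. The labels fix which end meets which carbon: the methyl-bearing N3 bonds to C6, the carbon with the trifluoromethyl group, and the phenyl-bearing N1 bonds to C9, the carbon with the hydrogen atom. On the nitrogen side, N3-N2 drops to a single bond. On the carbon side, C6-C9 is a triple bond in the alkyne and a double bond in the product. The product `CN1C(C(F)(F)F)=CN(c2ccccc2)N1C` holds a new five-membered ring of three nitrogen atoms and two carbon atoms, with no formal charge on any atom, and every ring atom keeps the group it carried.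

Geometries from B3LYP-D3(BJ)/def2-SVP; on them electronic energies in the gas phase, barriers from the separated molecules. 6.7 kcal/mol at B3LYP-D3(BJ)/def2-SVP, 10.4 kcal/mol at ωB97M-V/def2-TZVP: this step's barrier moves by +3.7 kcal/mol between the two. That move has a median of +6.0 kcal/mol in its class (255 steps computed alike) and runs from +3.8 kcal/mol to +7.3 kcal/mol in eight of ten: this step lies under the lower end of that span. A next step of this class computed alike: its barrier at B3LYP-D3(BJ)/def2-SVP plus the class's median, give or take 2.2 kcal/mol, is what to expect at ωB97M-V/def2-TZVP: it held in eight of ten or more of these steps. This step's own sum, 12.7 kcal/mol, misses its barrier at ωB97M-V/def2-TZVP by 2.3 kcal/mol: more than the allowance.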